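`C[C@H:4]([C:2](C(=O)C(F)(F)F)=[O:5])[Si:1](C)(C)C`

Si1-O5 has to be made and Si1-C4 has to be broken in the reaction as drawn: `C[C@H:4]([C:2](C(=O)C(F)(F)F)=[O:5])[Si:1](C)(C)C>>C/[CH:4]=[C:2](\C(=O)C(F)(F)F)[O:5][Si:1](C)(C)C`. The step drawn here, read from left to right, is a 1,3-shift of a silyl group from carbon to oxygen. The molecule on the left is an open chain with two adjacent carbonyl groups. C2 carries O5 as its carbonyl oxygen and is bonded on one side to C4, and on the other to a second carbonyl carbon that bears the trifluoromethyl group. C4 is a stereocentre, drawn with one defined configuration, and besides C2 it holds a methyl group, one hydrogen and Si1. Si1 carries three methyl groups, and its fourth bond is the one to C4. The molecule on the right is a silyl enol ether, an isomer of the left one, with a trifluoroacetyl group on C2. Si1 passes from C4 to O5 and takes its three methyl groups along, and O5 becomes the bridge between Si1 and C2. C4-C2 rises to a double bond, and C2-O5 drops to a single bond. On the right, C4 is an alkene carbon with its methyl group and hydrogen, and its stereocentre is gone. Across C4-C2, the drawing places that methyl group and O5 on opposite sides. Both levels are run on one set of geometries, from B3LYP-D3(BJ)/def2-SVP; the comparison is of electronic energies in the gas phase; reaction energies are differences between the reactant and the product, each at its lowest located minimum. At M06-2X/def2-TZVP this step's reaction energy is -17.9 kcal/mol; at ωB97M-V/def2-TZVP it is -15.1 kcal/mol, a shift of +2.8 kcal/mol. Among the 203 steps counted for this class, shifts run from +2.5 kcal/mol to +3.4 kcal/mol in eight cases of ten, with a median of +2.9 kcal/mol; among those counted, this step lies inside that span. With a further step of this class in hand, add 2.9 kcal/mol to its reaction energy at M06-2X/def2-TZVP to estimate the one at ωB97M-V/def2-TZVP; 0.5 kcal/mol is the margin, as far as that span reaches from the median; the margin is on the shift between the two levels alone, not on how accurate either level is. Applied to this step, the rule turns -17.9 kcal/mol into -15.0 kcal/mol (plus 2.9 kcal/mol); at ωB97M-V/def2-TZVP the calculation gives -15.1 kcal/mol, a gap of 0.1 kcal/mol, inside the margin.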